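On the left of the arrow stands a four-membered ring with a carbonyl group in it, and two neighbouring ring carbons carry the substituents: a pair of methyl groups on one and a substituted aryl ring on the other: `C[C:4]1(C)[C:8](=O)[O:7][C@H:6]1c1cccc(C(F)(F)F)c1>>C[C:4](C)=[CH:6]c1cccc(C(F)(F)F)c1.O=[C:8]=[O:7]`. As drawn, from left to right, this step is a loss of carbon dioxide from a beta-lactone ([2+2] cycloreversion to an alkene). The starting lactone is `C[C:4]1(C)[C:8](=O)[O:7][C@H:6]1c1cccc(C(F)(F)F)c1`, and its ring runs from C4 to C8, on to O7 and C6, and back to C4. C4 carries the two methyl groups and no hydrogen. C8 is the carbonyl carbon, with a double bond to its outer oxygen and a single bond to the ring oxygen O7. C6 is a stereocentre, carrying one hydrogen and the aryl ring, and that ring has a trifluoromethyl group meta to the point of attachment. Two ring bonds break, C4-C8 and C6-O7, and these two lie opposite each other across the ring. C4-C6 rises to a double bond, joining the carbon with the two methyl groups to the carbon with the aryl ring in the alkene `C[C:4](C)=[CH:6]c1cccc(C(F)(F)F)c1`. C6 is no stereocentre in that alkene. O7-C8 also rises to a double bond, and C8 leaves with both oxygens as carbon dioxide, `O=C=O`. No structure on either side of the arrow carries a formal charge. Every barrier here is an electronic energy at B3LYP-D3(BJ)/def2-SVP; the structures are the gas-phase ones throughout, and a solvent model is laid on them in single-point calculations; the zero of every barrier is the reactant at its lowest located minimum. The barrier of this step is 38.4 kcal/mol in the gas phase, 34.1 kcal/mol in a conductor-like polarizable continuum model of acetonitrile; that makes a shift of -4.3 kcal/mol. Looking at all 172 counted steps of this class, the shift of the barrier has -4.1 kcal/mol as its median and -6.8 kcal/mol to -0.6 kcal/mol as the span of eight in ten; this step belongs to those counted and lies within that span. For a further step that belongs to this class, to get the barrier in the conductor-like model of acetonitrile, take 4.1 kcal/mol off the one in the gas phase; the margin that goes with the estimate is 3.5 kcal/mol (so far does the span reach from its median); the margin is as wide as the shift scatters in the class and says nothing of a model's accuracy; the margin of this class is larger than half of its median shift (3.5 kcal/mol against 4.1 kcal/mol): in eight of ten counted steps the barrier shifts the same way, by -6.8 kcal/mol at one end and -0.6 kcal/mol at the other. This step's barrier by the rule is 38.4 kcal/mol less 4.1 kcal/mol, which is 34.3 kcal/mol; the barrier computed in the conductor-like model of acetonitrile is 34.1 kcal/mol, so that 0.2 kcal/mol lies between the two, inside the margin; had nothing been taken off, 4.3 kcal/mol would lie between the two.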